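In `c1cncc(/[CH:7]=[CH:1]/[CH:8]=[CH:6]\[CH:5]=[CH2:3])c1>>c1cncc([C@@H:7]2[CH2:3][CH:5]=[CH:6][CH:8]=[CH:1]2)c1`, the one bond to be made is C3-C7, between the two ends of the open chain, and the three double bonds to be given up are C3-C5, C6-C8 and C1-C7. The step drawn here, read from left to right, is a 6 pi electrocyclic ring closure. The reactant is an open chain of six carbon atoms, running C7, C1, C8, C6, C5, C3, with three conjugated double bonds. C3 is a methylene end, bearing two hydrogens and joined to C5 by its double bond. At the other end of the chain, C7 bears one hydrogen and a pyridine ring, attached through the ring carbon meta to the nitrogen. C1, C8, C6 and C5 each bear one hydrogen. The double bond C6-C8 at the centre of the chain is drawn cis, with C1 and C5 on the same side of it, and the double bond C1-C7 is drawn trans, with C8 and the pyridine ring on opposite sides. Between the two ends, C3-C7 forms as a new single bond. C3-C5, C6-C8 and C1-C7 each drop to a single bond. C5-C6 rises to a double bond, and C8-C1 rises to a double bond. The pyridine ring has no bond on the list of those that change. In the product, `[CH:6]1=[CH:5][CH2:3][C@@H:7](c2cccnc2)[CH:1]=[CH:8]1`, a new six-membered ring of carbon atoms carries the pyridine ring on C7, which now bears one hydrogen and is a stereocentre, drawn in one configuration, while C3 is now a ring methylene group between C5 and C7. Both barriers are electronic energies in the gas phase, counted from the reactant at its lowest located minimum, on geometries from B3LYP-D3(BJ)/def2-SVP. The barrier of this step: 30.0 kcal/mol at M06-2X/def2-TZVP; 29.3 kcal/mol at ωB97M-V/def2-TZVP; the move, -0.7 kcal/mol. Eight of ten of the 171 steps of its class computed alike show a move between -1.0 kcal/mol and +0.2 kcal/mol, with a median of -0.4 kcal/mol: this step lies inside that span. A small median move, -0.4 kcal/mol: what counts on a next step of this class computed alike is the allowance, 0.6 kcal/mol around the barrier at M06-2X/def2-TZVP with the median added: it held in eight of ten or more of these steps. For this step too the sum came within the allowance: 29.6 kcal/mol, 0.3 kcal/mol from its barrier at ωB97M-V/def2-TZVP; with nothing added the two barriers lie 0.7 kcal/mol apart; this step is one of the 171 steps counted.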